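Look at the step as drawn: `C1(C#C[C@](c2[c:9]([O-:4])nc(C)c(c2)CC)(OCC2CC2)C(F)(F)F)CC1.C([CH2:8][Br:3])=C>>C1CC1C#C[C@@](OCC1CC1)(c1[c:9](nc(c(c1)CC)C)[O:4][CH2:8]C=C)C(F)(F)F.[Br-:3]`. On the left, O4 carries the negative charge and sits on C9. That ring carbon has the ring nitrogen on one side and, on the other, the ring carbon bearing the quaternary centre with its trifluoromethyl group, its cyclopropylethynyl arm and its cyclopropylmethoxy group. In the allyl bromide, C8 is a methylene carbon holding Br3 and a vinyl group. The change drawn is a halide displacement at carbon by an aryloxide. What has to change? O4-C8 forms, C8-Br3 breaks, and Br3 leaves as bromide.

So you have three open questions. How long are these two bonds at the saddle point? Which partner gives electrons? How high does the barrier lie?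

Take the lengths. On the reactant side you find C8-Br3 at 1.97 Å at the start of the path. The saddle point has an O4-C8 separation of 2.10 Å and C8-Br3 at 2.44 Å in the transition structure. On the product side you see O4-C8 at 1.44 Å at the path's end. And how do the three atoms line up at the saddle point? The structure there has an angle O4-C8-Br3 of 168° at the saddle point.

Now for the bonding, with one note on the terms: Wiberg bond orders and charges are those of GFN2-xTB. How far has each bond changed? The transition state shows a bond order of 0.28 for O4-C8 in the transition state beside a bond order of 0.49 for C8-Br3. And what about the bond joining O4 to the ring? The computation returns a bond order of 1.38 for C9-O4.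

Which partner gives electrons, then? The substrate has given up charge at the saddle point, and the allyl bromide has taken up charge at the transition state.

That leaves the height of the step. Note the convention here: values are gas-phase electronic energy, counted from the two partners' complex, unless said otherwise. A neural network potential named OrbMol v2 produced both energies and geometries. For this step you get a barrier of 13.1 kcal/mol. The path was traced from one initial conformer. The potential imitates ωB97M-V in def2-TZVPD.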